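The forecaster thought that two carbonyls side by side in a small ring should be the weak spot of this molecule. The step as drawn is `Clc1cccc([C:2]2=[CH:5][C:7](=[O:9])[C:10](=[O:3])[O:1]2)c1>>Clc1cccc([C:2]([CH:5]=[C:7]=[O:9])=[O:1])c1.[C-:10]#[O+:3]`. As drawn, from left to right, this step is a loss of carbon monoxide from a furan-2,3-dione to an alpha-oxoketene. In the drawing, the ring has five atoms: O1, C2, C5, C7 and C10. C10 carries O3, C7 carries O9, and C2 carries the chlorophenyl ring. Two bonds break, O1-C10 and C10-C7, and C10 leaves with O3 as carbon monoxide. The other four ring atoms open into a chain. O1-C2 rises to a double bond and C2 ends as the ketone carbon beside the chlorophenyl ring. C5-C2 drops to a single bond, C7-C5 rises to a double bond, and C7 ends as the middle carbon of the ketene.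

The forecaster reasoned that the bond between the two carbonyl carbons should be weak and should stretch furthest. The ester-like O1-C10 bond was expected to stretch less. The forecaster argued that conjugation with the enone should steady O1 and hold that bond back. The strong triple bond of the leaving carbon monoxide should help the climb, but breaking two bonds and building the ketene should cost energy. The forecaster judged the overall energy change to be small and mistakenly pictured the product as a half-opened ring, though the drawing shows that ring fully opened into a chain. The forecaster concluded that the transition state should be central.

Now for the structures from the calculation. The optimised reactant has an O1-C10 distance of 1.39 Å at the reactant end of the path and a C10-C7 distance of 1.56 Å. The saddle point carries a single imaginary frequency of 263i cm-1 and an O1-C10 distance of 2.08 Å at the transition state. The forecast of 1.72 Å for O1-C10 was 0.36 Å too short. On the other side of C10 the structure has a C10-C7 distance of 2.07 Å; the forecast of 2.05 Å for C10-C7 was 0.02 Å too short, which counts as a hit.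

How high is the climb to that structure? Barriers are counted from the reactant at its lowest located minimum; unless something else is named they are given in electronic energy, in the gas phase, at ωB97M-V/def2-TZVP//B3LYP-D3(BJ)/def2-SVP. Keeping the structures of the saddle point and of the minima on both sides as B3LYP-D3(BJ)/def2-SVP gave them, the barrier in electronic energy above the reactant at its lowest located minimum in the gas phase is 28.0 kcal/mol at B3LYP-D3(BJ)/def2-SVP, 27.0 kcal/mol at B3LYP-D3(BJ)/6-31G(d), 27.9 kcal/mol at M06-2X/6-311+G(d,p), 29.7 kcal/mol at ωB97X-D/def2-TZVP and 27.8 kcal/mol at ωB97M-V/def2-TZVP. The blind forecast of 31.0 kcal/mol for the barrier in electronic energy above the reactant at its lowest located minimum at ωB97M-V/def2-TZVP//B3LYP-D3(BJ)/def2-SVP in the gas phase was 3.2 kcal/mol too high.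

Two solvent models come next. Going from the gas phase to the SMD (solvation model based on density) continuum model of toluene at B3LYP-D3(BJ)/def2-SVP, in electronic energy, raises the barrier, counted from the reactant at its lowest located minimum, by 2.9 kcal/mol. Going from the gas phase to the SMD (solvation model based on density) continuum model of acetonitrile at B3LYP-D3(BJ)/def2-SVP, in electronic energy, raises the barrier, counted from the reactant at its lowest located minimum, by 4.5 kcal/mol. For the whole step the calculation arrives at a reaction energy in electronic energy between the separate, relaxed molecules of the two sides at ωB97M-V/def2-TZVP//B3LYP-D3(BJ)/def2-SVP in the gas phase that comes to 13.8 kcal/mol. At this level, and counted this way, the overall energy change is larger than the small one the forecaster expected.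

How far have the bonds come at the saddle point? Bond orders are Wiberg bond orders in the IAO basis and charges are IAO charges, at B3LYP-D3(BJ)/def2-SVP. The saddle point has O1-C10 with a bond order of 0.24 at the transition state and C10-C7 with a bond order of 0.36. Within the chain it has O1-C2 with a bond order of 1.56, C5-C2 with a bond order of 1.20 and C7-C5 with a bond order of 1.44. The carbon that leaves appears as C10 with a charge of 0.47 e at the reactant end of the path, then as C10 with a charge of 0.28 e at the transition state. O1-C10 has made 76% of its change in bond order, and C10-C7 has made 59% of its change in bond order. The two breaking bonds have made 67% of their change in bond order on average, with a synchronicity of 0.87 at the transition state. The path has a single stage. Along the path O1-C10 changes before C10-C7. The blind forecast that the transition state would be central does not hold: the saddle point is late.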